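In `F[C:9]1=[CH:4][C@@H:6](c2ccccc2)[N:8]=[N:2][CH2:3]1>>F[C:9](/[CH:4]=[CH:6]\c1ccccc1)=[CH2:3].[N:8]#[N:2]`, the bonds that have to break are C6-N8 and C3-N2, and no pair of separate atoms becomes newly bonded.

The step drawn here, read from left to right, is a retro-Diels-Alder loss of dinitrogen from a 3,6-dihydropyridazine to a diene.

What is the molecule on the left? It is one six-membered ring of four carbons and two nitrogens, and it bears a fluorine and a phenyl group.

What stands on the right? There are two molecules: dinitrogen, made of N2 and N8, and an open-chain diene with the phenyl group at one end and a methylene group at the other.

What becomes of the bonds between the reacting atoms that stay joined? N2-N8 rises to a triple bond. C4-C9 drops to a single bond. C6-C4 rises to a double bond, and C9-C3 rises to a double bond.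

What sits at the reacting atoms? C9 carries the fluorine and is an inner carbon of the diene. C6 carries the phenyl group and one hydrogen; it is a stereocentre on the left, and on the right that stereocentre is gone. C3 is the methylene carbon at the open end of the diene. The double bond between C6 and C4 is drawn Z, with the phenyl group and C9 on the same side.

Everything here is at B3LYP-D3(BJ)/def2-SVP in the gas phase, the geometries and harmonic frequencies too; a reaction energy here is the product side's energy less the reactant side's, taken between the separate, relaxed molecules of the two sides; in this class one molecule becomes two; free energies are for ideal gases at 298.15 K, each species at 1 atm.

For this step the calculation gives a reaction energy of -34.9 kcal/mol in electronic energy and of -49.6 kcal/mol in free energy: its correction is -14.7 kcal/mol.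

One molecule ends as two, so vibration has turned into free motion: the entropy term alone comes to -12.5 kcal/mol; the rest of the correction, -2.2 kcal/mol, is zero-point energy and thermal enthalpy.

For the 8,144 computed steps of whatever class in which one molecule becomes two, the largest with 24 non-hydrogen atoms, the median correction is -15.1 kcal/mol, four in five from -17.1 kcal/mol to -13.3 kcal/mol; a step of an unknown class can go by this: take 15.1 kcal/mol off its electronic reaction energy, give or take 2.0 kcal/mol. That margin comes from the steps counted, most of which lose a small molecule, and does not hold for every class: many steps that split a molecule take off about 18 kcal/mol.

The 345 steps counted for this class have their median correction at -14.8 kcal/mol, and four in five of the corrections lie between -15.4 kcal/mol and -14.1 kcal/mol; this step's own correction lies inside that range.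

The finer rule puts the reaction energy in free energy of a further step of the class at its electronic reaction energy less 14.8 kcal/mol, margin 0.7 kcal/mol, that range's farthest reach from its median; what the margin covers is the correction's spread, not the error of a reaction energy.

Here the rule by the count of molecules yields -50.0 kcal/mol and the calculation -49.6 kcal/mol: a gap of 0.4 kcal/mol, inside that rule's margin of 2.0 kcal/mol.

By the class's rule the estimate is -34.9 kcal/mol less 14.8 kcal/mol, or -49.7 kcal/mol: a gap of 0.1 kcal/mol to the computed -49.6 kcal/mol, inside that rule's margin of 0.7 kcal/mol; of the two the class's rule lands nearer.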